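`CO[B:7](OC)[CH2:5][C:9]#[CH:3].COC[CH:2]=[O:8]`

Question: what does this step make and break, atom by atom, and how does it stand among the steps of its class?

Two methoxy groups and the methylene carbon C5 sit on boron B7 of `CO[B:7](OC)[CH2:5][C:9]#[CH:3]`, a boronic ester, and C5 carries the alkyne carbon C9, whose triple bond C9-C3 ends at C3 with one hydrogen. A hydrogen and a methoxymethyl group sit on the carbonyl carbon C2 of `COC[CH:2]=[O:8]`, methoxyacetaldehyde, whose carbonyl oxygen is O8. The product side holds one molecule, `COC[C@@H:2]([CH:3]=[C:9]=[CH2:5])[O:8][B:7](OC)OC`, a borate ester. The step drawn here, read from left to right, is a propargylboration of an aldehyde, in which the far end of the triple bond takes the carbonyl carbon over a ring of six.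

Two bonds are new on the product side, C3-C2 and B7-O8, and one is gone, C5-B7. O8-C2 drops to a single bond. C9-C5 rises to a double bond, and C3-C9, triple in the reactant, is a double bond in the product. The chain of C3, C9 and C5 is an allene, with C9 as its central carbon and C5 as its methylene end. B7 is bonded to three oxygens, O8 and those of the two methoxy groups. C2 bears four different groups, namely a hydrogen, O8, the methoxymethyl group and C3, and it is drawn as a stereocentre of one configuration.

Reaction energies are differences between the separate, relaxed molecules of the two sides; electronic energies in the gas phase are used throughout; the geometries come from B3LYP-D3(BJ)/def2-SVP and stay the same at both levels. This step's reaction energy reads -51.0 kcal/mol at B3LYP-D3(BJ)/def2-SVP and -46.6 kcal/mol at ωB97M-V/def2-TZVP: the reaction energy shifts by +4.4 kcal/mol. Over 34 counted steps of this class, the median shift is +3.8 kcal/mol and eight of ten fall between +2.9 kcal/mol and +4.7 kcal/mol; this step is among those counted and lies inside that span. As to a further step of the class, the reaction energy at ωB97M-V/def2-TZVP is estimated as the one at B3LYP-D3(BJ)/def2-SVP plus 3.8 kcal/mol, give or take 0.9 kcal/mol (how far that span reaches from its median); the margin is on the shift between the two levels alone, not on how accurate either level is. For this step the rule yields -51.0 kcal/mol plus 3.8 kcal/mol, that is -47.2 kcal/mol, where ωB97M-V/def2-TZVP gives -46.6 kcal/mol, a gap of 0.6 kcal/mol, inside the margin.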